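On seeing the structures, the forecaster thought of a fragmentation in which a small ring would play the part that an alkene plays elsewhere. The case is `C[C:7]1([CH2:3][CH2:5][OH:8])C[CH:9]1N>>C[C:7](C[CH2:9]N)=[CH2:3].[O:8]=[CH2:5]`. The reactant `C[C:7]1([CH2:3][CH2:5][OH:8])C[CH:9]1N` carries a three-membered carbon ring. C7 of that ring bears a methyl group and the hydroxyethyl chain made of C3, C5 and O8, and the ring neighbour C9 bears the amino group. The products are `[CH2:3]=[C:7](C)C[CH2:9]N` and `[CH2:5]=[O:8]`. As drawn, the hydroxyl hydrogen H8 has to leave O8 and arrive at C9. The ring bond C9-C7 breaks. The chain bond C5-C3 breaks. C5-O8 rises to a double bond, and C7-C3 rises to a double bond.

The forecaster reasoned that the oxygen-hydrogen bond and a carbon-carbon single bond would be costly to give up. It reasoned that the bent ring bond should be weaker than an ordinary single bond, and that opening the ring should supply part of the driving force. The amino group on C9 was thought to steady whatever character would develop at that carbon, and the methyl group on C7 was expected to steady the emerging alkene. The forecaster argued that much stretching would still be needed before any new bond could pay back, and it guessed its barrier accordingly. The forecaster pictured all the bond changes going on in one motion, so that the transition state would be central. The ring bond should then be stretched but still engaged, and the hydrogen should stand roughly midway in its transfer.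

Geometry comes before energy. At the saddle point the reacting atoms H8, O8, C5, C3, C7 and C9 form a ring of six atoms. The ring bond starts from a C9-C7 distance of 1.53 Å at the reactant end of the path, and the optimised saddle point has a C9-C7 distance of 2.17 Å at the transition state. On this distance, the forecast of 2.15 Å for C9-C7 came out 0.02 Å too short, which counts as a hit. The chain bond starts from a C5-C3 distance of 1.53 Å at the reactant end of the path. Set beside the ring bond, C5-C3 at the transition state, 1.70 Å, is shorter than C9-C7, 2.17 Å.

The hydrogen is the next question. It begins with an O8-H8 distance of 0.97 Å at the reactant end of the path. At the saddle point the calculation finds an O8-H8 distance of 1.34 Å at the transition state and a C9-H8 distance of 1.27 Å. The forecast of 1.45 Å for C9-H8 came out 0.18 Å too long. The path ends with a C9-H8 distance of 1.10 Å at the product end of the path.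

How far has each bond come? A convention is needed for that: by bond order is meant the Wiberg bond order in the IAO basis, by charge the IAO charge, at B3LYP-D3(BJ)/def2-SVP. For the ring bond, C9-C7 has made 73% of its change in bond order at the transition state. For the two bonds to hydrogen, O8-H8 has made 62% of its change in bond order, and C9-H8 has made 60% of its change in bond order. For the chain bond, C5-C3 has made 25% of its change in bond order. Its partners in the new double bonds show a C5-O8 bond order of 1.24 and a C7-C3 bond order of 1.22. As for the sequence, along the path C9-C7 changes before C5-C3, and along the path the bonds change in one stage. The charges give a further view of the two ring carbons. C9 carries -0.04 e on C9 at the reactant end of the path and -0.15 e on C9 at the transition state. C7 carries 0.02 e on C7 at the reactant end of the path and 0.17 e on C7 at the transition state. Over the whole set, the four forming and breaking bonds have made 55% of their change in bond order on average. Regarding the place of the saddle point on the path, the blind forecast that the transition state would be central holds: the saddle point is central.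

There remains the energy, and here too a convention applies: energies are given in electronic energy at ωB97M-V/def2-TZVP//B3LYP-D3(BJ)/def2-SVP in the gas phase, unless something else is named, and a barrier is counted from the minimum at the reactant end of the path. The calculation yields a reaction energy in electronic energy between the minima at the two ends of the path at ωB97M-V/def2-TZVP//B3LYP-D3(BJ)/def2-SVP in the gas phase that comes to 11.4 kcal/mol. The height of the saddle point depends on the functional. The level of the geometries itself gives a barrier of 50.4 kcal/mol in electronic energy above the minimum at the reactant end of the path at B3LYP-D3(BJ)/def2-SVP in the gas phase. A second functional gives a barrier of 62.6 kcal/mol in electronic energy above the minimum at the reactant end of the path at M06-2X/def2-TZVP//B3LYP-D3(BJ)/def2-SVP in the gas phase. The reference level gives a barrier of 60.0 kcal/mol in electronic energy above the minimum at the reactant end of the path at ωB97M-V/def2-TZVP//B3LYP-D3(BJ)/def2-SVP in the gas phase. Against that value, the blind forecast of 45.0 kcal/mol for the barrier in electronic energy above the minimum at the reactant end of the path at ωB97M-V/def2-TZVP//B3LYP-D3(BJ)/def2-SVP in the gas phase came out 15.0 kcal/mol too low.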